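What has to be made and what has to be broken in `[BH3-:9][NH3+:6].Fc1c(F)c(F)c([C:8](C(F)(F)F)=[O:4])c(F)c1F>>[BH2:9][NH2:6].Fc1c(F)c(F)c([C@H:8](C(F)(F)F)[OH:4])c(F)c1F`? As drawn, from left to right, this step is a transfer of two hydrogens from an amine borane to a carbonyl group. Start with what is new: you form H6-O4 and H9-C8. And what is gone? You break H6-N6 and B9-H9.

Now take the molecules one at a time. What stands on the left? One molecule is the amine borane, in which B9 and N6 are bonded to each other. B9 bears three hydrogens, H9 among them, and N6 bears three hydrogens, H6 among them. The drawing puts a formal minus charge on B9 and a formal plus charge on N6. The other molecule is a ketone: C8 carries a double bond to O4, a trifluoromethyl group and a benzene ring, and the ring has fluorine at all five positions open to it.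

What stands on the right? The boron-nitrogen product has two hydrogens on B9 and two on N6, and it carries no formal charges. Count the bonds, and you find that B9 and N6 each have four on the left and three on the right. The other product is an alcohol. H9 passes from B9 to C8, and H6 passes from N6 to O4. C8-O4 drops to a single bond. What does C8 carry on this side? It has four different neighbours: O4 with the former H6 on it, H9, the trifluoromethyl group and the fluorinated ring. C8 is a stereocentre, and the product is drawn with one configuration there.

One set of geometries, optimised at B3LYP-D3(BJ)/def2-SVP, serves both levels; electronic energies in the gas phase are used throughout; a reaction energy is the difference between the separate, relaxed molecules of the two sides. This step's reaction energy is -36.4 kcal/mol at M06-2X/def2-TZVP and -33.9 kcal/mol at ωB97M-V/def2-TZVP: a shift of +2.5 kcal/mol. Within the class, over 296 counted steps, the median shift is +2.3 kcal/mol and eight of ten fall between +2.0 kcal/mol and +2.7 kcal/mol; this step is among those counted and lies inside that span. On a further step of the class, add 2.3 kcal/mol to the value at M06-2X/def2-TZVP, and the result estimates its reaction energy at ωB97M-V/def2-TZVP, with a margin of 0.4 kcal/mol, as far as that span reaches from the median; the margin is on the shift between the two levels alone, not on how accurate either level is. Applied to this step, the rule turns -36.4 kcal/mol into -34.1 kcal/mol (plus 2.3 kcal/mol); the value computed at ωB97M-V/def2-TZVP is -33.9 kcal/mol, a gap of 0.2 kcal/mol, inside the margin.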